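You ask: how high is the barrier of this step, when several numbers can be quoted for it? Start with the groups on the reacting atoms, in the reaction as drawn: `CCC[C:4]#[N+:3][S-:5].C[C:1]#[C:2]C=O>>CCC[c:4]1[n:3][s:5][c:1](C)[c:2]1C=O`. A propyl chain sits on C4, and N3 stands between C4 and S5, with a formal positive charge on N3 and a formal negative charge on S5. On the other molecule, a methyl group sits on C1 and an aldehyde group sits on C2, and a triple bond joins C1 and C2. The new bonds are C4-C2 and S5-C1. The drawn product has a five-membered ring.

As drawn, from left to right, this step is a 1,3-dipolar cycloaddition of a nitrile sulfide to an alkyne.

The forecaster reasoned that the aldehyde on C2 would bring the barrier below that of an unactivated alkyne. It reasoned that a fragile dipole should react early, and that the barrier should be low. It expected a strongly negative reaction energy. It reasoned that two pi bonds would give way to two new single bonds, and that the aromatic ring of the product should add to the gain.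

Now the height itself. Barriers are counted from the separated molecules; unless something else is named they are given in electronic energy, in the gas phase, at ωB97M-V/def2-TZVP//B3LYP-D3(BJ)/def2-SVP. The calculation gives a barrier of 6.6 kcal/mol in electronic energy above the separated molecules at ωB97M-V/def2-TZVP//B3LYP-D3(BJ)/def2-SVP in the gas phase. The blind forecast of 11.0 kcal/mol for the barrier in electronic energy above the separated molecules at ωB97M-V/def2-TZVP//B3LYP-D3(BJ)/def2-SVP in the gas phase lies 4.4 kcal/mol over the calculated value.

Next, keep the structures and change the method applied to them. With the saddle point and the minima on both sides kept as optimised at B3LYP-D3(BJ)/def2-SVP, the barrier in electronic energy above the separated molecules in the gas phase comes to 2.2 kcal/mol at B3LYP-D3(BJ)/def2-SVP, 4.7 kcal/mol at B3LYP-D3(BJ)/def2-TZVP, 3.6 kcal/mol at PBE0-D3(BJ)/def2-TZVP, 8.5 kcal/mol at ωB97X-D/6-311+G(d,p) and 6.6 kcal/mol at ωB97M-V/def2-TZVP. Each of these values can also be set beside the method that made the geometries. Set against B3LYP-D3(BJ)/def2-SVP, B3LYP-D3(BJ)/def2-TZVP//B3LYP-D3(BJ)/def2-SVP raises the barrier, counted from the separated molecules, by 2.5 kcal/mol, both in electronic energy in the gas phase. In the same way, set against B3LYP-D3(BJ)/def2-SVP, PBE0-D3(BJ)/def2-TZVP//B3LYP-D3(BJ)/def2-SVP raises the barrier, counted from the separated molecules, by 1.4 kcal/mol, both in electronic energy in the gas phase. Likewise, set against B3LYP-D3(BJ)/def2-SVP, ωB97X-D/6-311+G(d,p)//B3LYP-D3(BJ)/def2-SVP raises the barrier, counted from the separated molecules, by 6.3 kcal/mol, both in electronic energy in the gas phase.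

Last comes the surrounding medium, with two models for each of two solvents. Going from the gas phase to a conductor-like polarizable continuum model of acetonitrile at B3LYP-D3(BJ)/def2-SVP, in electronic energy, raises the barrier, counted from the separated molecules, by 5.2 kcal/mol. Next, going from the gas phase to the SMD (solvation model based on density) continuum model of acetonitrile at B3LYP-D3(BJ)/def2-SVP, in electronic energy, raises the barrier, counted from the separated molecules, by 5.8 kcal/mol. For the other solvent, going from the gas phase to a conductor-like polarizable continuum model of toluene at B3LYP-D3(BJ)/def2-SVP, in electronic energy, raises the barrier, counted from the separated molecules, by 2.6 kcal/mol. Finally, going from the gas phase to the SMD (solvation model based on density) continuum model of toluene at B3LYP-D3(BJ)/def2-SVP, in electronic energy, raises the barrier, counted from the separated molecules, by 3.9 kcal/mol.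

Where does the step lead? The step ends in a reaction energy in electronic energy between the minima at the two ends of the path at ωB97M-V/def2-TZVP//B3LYP-D3(BJ)/def2-SVP in the gas phase that comes to -77.5 kcal/mol. The calculation also holds a reaction energy in electronic energy between the minima at the two ends of the path at B3LYP-D3(BJ)/def2-SVP in the gas phase that comes to -70.0 kcal/mol. The step also has a reaction energy in electronic energy between the separate, relaxed molecules of the two sides at ωB97M-V/def2-TZVP//B3LYP-D3(BJ)/def2-SVP in the gas phase that comes to -88.0 kcal/mol. The blind forecast of -78.0 kcal/mol for the reaction energy in electronic energy between the separate, relaxed molecules of the two sides at ωB97M-V/def2-TZVP//B3LYP-D3(BJ)/def2-SVP in the gas phase lies 10.0 kcal/mol over the calculated value.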